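The question is how high the barrier is for the step below, how long its two breaking bonds are at the transition state, and where on the path that transition state stands. The forecaster saw the structures, the bonds that change, the level, the medium and what was asked; it saw no number of the calculation. The step is `COC(=O)c1ccc([C:1]2=[C:6](Cl)[C:4](=O)[C:5](=[O:7])[N:2]2C)cc1>>COC(=O)c1ccc(/[C:1]([C:6](Cl)=[C:4]=O)=[N:2]\C)cc1.[C-:5]#[O+:7]`. The step drawn here, read from left to right, is a loss of carbon monoxide from a pyrrole-2,3-dione to an imidoylketene.

The reactant has a five-membered ring. Going round it, N2 is bonded to C1 and C5, C1 is double-bonded to C6, C6 is bonded to C4, and C4 is bonded to C5. N2 carries a methyl group, C1 carries the aryl ring with its ester group, C6 carries chlorine, and C4 and C5 each carry a carbonyl oxygen. As drawn, two bonds break, N2-C5 and C5-C4, and C5 leaves with O7 as carbon monoxide. In the open chain, N2-C1 rises to a double bond, C4-C6 rises to a double bond and C6-C1 drops to a single bond; in the departing carbon monoxide, C5-O7 rises to a triple bond.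

The forecaster reasoned that C5-C4 was a weak bond between two carbonyl carbons. It expected that bond to stretch first and furthest. N2-C5 should resist cleavage, since the nitrogen lone pair would give this amide bond partial double-bond character. The forecaster therefore expected the C5-C4 separation at the transition state to exceed the N2-C5 separation. The forecaster thought that C4 would become the central carbon of a ketene and that C1 would become an imine carbon conjugated with the aryl ring. It reasoned that these features would lower the cost somewhat. The forecaster argued that a strong amide bond and a carbon-carbon bond would both have to break, and it concluded that the step could not be cheap. The forecaster expected a somewhat endothermic reaction and a displacement of the transition state toward the products. The forecaster reasoned that the surviving N2-C5 bond would keep it from being fully late, and it settled on a central transition state.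

The calculation locates a saddle point with a single imaginary frequency of 199i cm-1. Of the stretching of the two breaking bonds in the imaginary mode, N2-C5 makes up 40%, and of the stretching of the two breaking bonds in the imaginary mode, C5-C4 makes up 60%.

Take the first breaking bond. The path runs from an N2-C5 distance of 1.39 Å at the reactant end of the path to an N2-C5 distance of 2.16 Å at the transition state. The forecast of 1.75 Å for N2-C5 came out 0.41 Å too short.

For the second breaking bond, the two ends of this stretch of path are a C5-C4 distance of 1.56 Å at the reactant end of the path and a C5-C4 distance of 2.31 Å at the transition state. The forecast of 2.15 Å for C5-C4 came out 0.16 Å too short.

Now the energy of the step. By convention here, barriers are counted from the reactant at its lowest located minimum; unless something else is named they are given in electronic energy with zero-point energy, in the gas phase, at ωB97M-V/def2-TZVP//B3LYP-D3(BJ)/def2-SVP. Across the whole step the calculation has a reaction energy in electronic energy with zero-point energy between the separate, relaxed molecules of the two sides at ωB97M-V/def2-TZVP//B3LYP-D3(BJ)/def2-SVP in the gas phase that comes to 31.3 kcal/mol. A surrounding medium can be tried next. Going from the gas phase to the SMD (solvation model based on density) continuum model of toluene at B3LYP-D3(BJ)/def2-SVP, in electronic energy, raises the barrier, counted from the reactant at its lowest located minimum, by 4.6 kcal/mol. Going from the gas phase to the SMD (solvation model based on density) continuum model of acetonitrile at B3LYP-D3(BJ)/def2-SVP, in electronic energy, raises the barrier, counted from the reactant at its lowest located minimum, by 7.1 kcal/mol. For the height of the climb itself, with the saddle point and the minima on both sides kept as optimised at B3LYP-D3(BJ)/def2-SVP, the barrier in electronic energy with zero-point energy above the reactant at its lowest located minimum in the gas phase comes to 46.8 kcal/mol at B3LYP-D3(BJ)/def2-SVP, 41.8 kcal/mol at B3LYP-D3(BJ)/def2-TZVP, 44.6 kcal/mol at M06-2X/def2-TZVP, 50.6 kcal/mol at PBE0-D3(BJ)/def2-TZVP and 43.8 kcal/mol at ωB97M-V/def2-TZVP. The blind forecast of 40.0 kcal/mol for the barrier in electronic energy with zero-point energy above the reactant at its lowest located minimum at ωB97M-V/def2-TZVP//B3LYP-D3(BJ)/def2-SVP in the gas phase came out 3.8 kcal/mol too low.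

That leaves the place of the saddle point on the path. Charges are IAO charges and bond orders are Wiberg bond orders in the IAO basis, at B3LYP-D3(BJ)/def2-SVP. At the saddle point the two breaking bonds show an N2-C5 bond order of 0.27 at the transition state and a C5-C4 bond order of 0.21. Among the bonds of the opening chain, the structure has an N2-C1 bond order of 1.71, a C4-C6 bond order of 1.49 and a C6-C1 bond order of 1.11. The departing unit has a C5-O7 bond order of 2.36.

The charges of the three atoms at the breaking bonds come next, each at both points of the path. The calculation places a charge of 0.38 e on C5 at the reactant end of the path and a charge of 0.18 e on C5 at the transition state. Beside these stand a charge of -0.17 e on N2 at the reactant end of the path and a charge of -0.24 e on N2 at the transition state. The third atom has a charge of 0.30 e on C4 at the reactant end of the path and a charge of 0.43 e on C4 at the transition state.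

Last comes the progress of the bonds. Along the path the bonds change in one stage. N2-C5 has made 78% of its change in bond order at the transition state, and C5-C4 has made 76% of its change in bond order. On average the two breaking bonds stand at 77% of their change in bond order. The blind forecast that the transition state would be central does not hold: this is a late transition state.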